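Everything begins with one drawing: `C1C[N+:2]([O-:9])=[CH:3]C1.C[C:4]([N+](=O)[O-])=[CH2:1]>>C[C@@:4]1([N+](=O)[O-])[O:9][N:2]2CCC[C@H:3]2[CH2:1]1`. The forecaster mistook C3 for the nucleophilic end of the dipole, which in a nitrone is the oxygen, and reasoned that C3 should attack the bare methylene C1, much as in a conjugate addition.

As drawn, from left to right, this step is a 1,3-dipolar cycloaddition of a nitrone to an alkene.

Partner A is `[O-:9][N+:2]1=[CH:3]CCC1`, which bears N2, C3 and O9, and partner B is `[CH2:1]=[C:4](C)[N+](=O)[O-]`, which bears C1 and C4.

What can be trusted before any number arrives? Only what the drawing shows. In partner A, a five-membered ring holds N2 and C3, N2 is doubly bonded to C3, and N2 carries O9. In partner B, C4 carries a methyl group and a nitro group and is doubly bonded to the terminal methylene C1. Two bonds must form, C3-C1 and O9-C4, and these close a new five-membered ring on the old one. C3-N2 drops to a single bond, and so does C1-C4.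

Everything past that point is expectation. The forecaster reasoned that O9-C4 should trail because C4 carries both the methyl and the nitro group. It reasoned too that the nitro group would stabilise the negative charge building on C4, so that this bond would not need to advance far to reach the saddle point. Having taken C3 for the nucleophilic end, the forecaster expected the electron-poor alkene to pair well with the nitrone carbon, and it judged that the electronic barrier should stay low. The forecaster expected the loss of translational and rotational freedom to add a large entropic cost. It concluded that the free-energy barrier should be fixed by these two terms. The forecaster inferred that strong asynchrony and a low electronic barrier should make the saddle point early. C3-C1 was thought to be already on its way to a single bond there, while O9-C4 should remain long.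

Each of those claims needs its own test, and the height of the climb is the first. Unless the sentence names something else, read every energy as free energy (harmonic, 1 M) at ωB97M-V/def2-TZVP on geometries from B3LYP-D3(BJ)/def2-SVP in the gas phase and every barrier as measured from the separated molecules. The transition state computed for this step is the exo one; the endo one lies lower in energy. For this pair of molecules the calculation gives a 20.5 kcal/mol barrier at ωB97M-V/def2-TZVP//B3LYP-D3(BJ)/def2-SVP in the gas phase, in free energy (harmonic, 1 M), above the separated molecules. The blind forecast of 20.0 kcal/mol for the barrier in free energy (harmonic, 1 M) above the separated molecules at ωB97M-V/def2-TZVP//B3LYP-D3(BJ)/def2-SVP in the gas phase proved 0.5 kcal/mol too low, which counts as a hit.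

And the step as a whole? It comes to a -23.5 kcal/mol reaction energy at ωB97M-V/def2-TZVP//B3LYP-D3(BJ)/def2-SVP in the gas phase, in free energy (harmonic, 1 M), between the separate, relaxed molecules of the two sides.

What is paid to bring the partners into shape at the saddle point, and what is returned? The electronic distortion energy of partner B at B3LYP-D3(BJ)/def2-SVP in the gas phase, 11.5 kcal/mol, is smaller than that of partner A, 14.5 kcal/mol. Against those costs stands an electronic interaction energy of -24.5 kcal/mol between the two distorted partners at the transition state at B3LYP-D3(BJ)/def2-SVP in the gas phase.

Which pair of frontier orbitals faces the narrower gap? The gap from the HOMO of partner B to the LUMO of partner A at B3LYP-D3(BJ)/def2-SVP, 7.6 eV, is larger than the gap from the HOMO of partner A to the LUMO of partner B at B3LYP-D3(BJ)/def2-SVP, 3.3 eV.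

Before charges and bonds can be compared, their terms need defining. By bond order is meant the Wiberg bond order in the IAO basis, by charge the IAO charge, at B3LYP-D3(BJ)/def2-SVP. Partner A has given up 0.11 e of charge at the transition state, and partner B has taken up 0.11 e of charge at the transition state.

What kind of path is this, and what moves along it? The path runs in one stage, and the saddle point has a single imaginary frequency of 439i cm-1. C3-C1 makes up 80% of the stretching of the two forming bonds in the imaginary mode.

Now the two new bonds, one at a time. The optimised saddle point has a C3-C1 distance of 2.04 Å at the transition state. The forecast of 2.15 Å for C3-C1 proved 0.11 Å too long, which counts as a hit. For the carbon-oxygen bond, the saddle point has an O9-C4 distance of 2.18 Å. The forecast of 2.45 Å for O9-C4 proved 0.27 Å too long.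

Where do these two distances finish? The path ends with a C3-C1 distance of 1.53 Å at the product end of the path and an O9-C4 distance of 1.37 Å.

Distances alone leave one question open: how far along is the saddle point? Its structure carries a bond order of 0.47 for C3-C1 at the transition state and a bond order of 0.28 for O9-C4. Around them stand a bond order of 1.28 for C3-N2, a bond order of 1.43 for C1-C4 and a bond order of 1.28 for O9-N2. C3-C1 has covered 47% of the way to its product bond order, and O9-C4 has covered 26% of the way to its product bond order. On average the two forming bonds stand at 37% of their change in bond order. The blind forecast that the transition state would be early holds: the saddle point is early.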